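Start with what sits at the reacting atoms in `[CH3:4][OH:5].C/[N:1]=[CH:6]/CC1OCCO1>>[CH2:4]=[O:5].C[NH:1][CH2:6]CC1OCCO1`. You have two molecules on the left. The small one is methanol: C4 carries three hydrogens, one of them named H4, and O5 carries the hydroxyl hydrogen, H5. The other molecule is an imine. What does its nitrogen bear? N1 has a methyl group and a double bond to C6. And its carbon? C6 has one hydrogen of its own and a methylene group. That methylene group leads on to a five-membered ring with two oxygens in it, both bonded to the ring carbon that carries the chain, and you can read this ring as a cyclic acetal. The step drawn here, read from left to right, is an uncatalysed transfer of two hydrogens from an alcohol to an imine.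

Which hydrogen goes where? Follow H4 from methanol's carbon: H4-C4 breaks and H4-C6 forms. Now follow H5 from the oxygen: O5-H5 breaks and H5-N1 forms. What do you see in the heavy-atom bonds? C4-O5 rises to a double bond, and C6-N1 drops to a single bond. What is new on the right? You get formaldehyde, whose C4 bears two hydrogens and whose O5 bears none. You also get a secondary amine: N1 now bears the former H5 beside its methyl group, and C6 is now a methylene carbon, with the former H4 beside its original hydrogen. The methyl group on N1, the chain on C6 and the ring stay as drawn on both sides.

Gas phase, electronic energies, barriers from the separated molecules; the geometries come from B3LYP-D3(BJ)/def2-SVP. This step's barrier reads 18.8 kcal/mol at B3LYP-D3(BJ)/def2-SVP and 24.3 kcal/mol at B3LYP-D3(BJ)/def2-TZVP, a move by +5.5 kcal/mol. Among the 62 steps of its class computed alike the median move is +5.8 kcal/mol; between +5.1 kcal/mol and +6.8 kcal/mol lie eight of ten: this step lies inside that span. For a next step of this class computed alike: add the class's median to the barrier at B3LYP-D3(BJ)/def2-SVP and allow for 1.0 kcal/mol: in eight of ten or more of these steps the sum lay that near the barrier at B3LYP-D3(BJ)/def2-TZVP. For this step the sum is 24.6 kcal/mol and the barrier at B3LYP-D3(BJ)/def2-TZVP 24.3 kcal/mol: 0.3 kcal/mol apart, within the allowance; taken as it is, the barrier at B3LYP-D3(BJ)/def2-SVP misses that at B3LYP-D3(BJ)/def2-TZVP by 5.5 kcal/mol; this step is one of the 62 steps counted.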